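`CCC[CH2:7][OH:4].N#CC[N:9]=[CH2:1]>>CCC[CH:7]=[O:4].N#CC[NH:9][CH3:1]`

`CCC[CH2:7][OH:4].Fc1cc(F)cc([N:9]=[CH2:1])c1>>CCC[CH:7]=[O:4].Fc1cc(F)cc([NH:9][CH3:1])c1`

Read from left to right, both reactions drawn here are of one class: each is an uncatalysed transfer of two hydrogens from an alcohol to an imine.

The one change between the two drawings is the group on N9. In the cyanomethyl member, N9 carries a methylene carbon that bears a cyano group. In the 3,5-difluorophenyl member, N9 carries a carbon of a benzene ring with fluorines at its two meta positions. Either way the group is bonded directly to a reacting atom: N9 gains a bond to the former H4. Nothing inside the group forms or breaks a bond. The cyano carbon is two bonds from N9, and each fluorine is four bonds from it.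

The rest is common to both members. The alcohol is a straight chain of four carbons, with C7 at its end holding the hydroxyl oxygen O4. H7 sits on C7 and H4 sits on O4. The imine has N9 double-bonded to C1, a methylene end. H7 moves from C7 to C1 and H4 moves from O4 to N9, so H7-C1 and H4-N9 form while H7-C7 and O4-H4 break. C1-N9 drops to a single bond, and C7-O4 rises to a double bond.

The products are butanal, with C7 as its aldehyde carbon, and a secondary amine. In that amine, N9 holds the former H4, a methyl group made from C1 and the former H7, and the group that differs between the members.

The zero of both barriers is the separated molecules; a gap is called only where it is larger than 1.0 kcal/mol; the geometries come from B3LYP-D3(BJ)/def2-SVP for both kinds of energy, the harmonic frequencies from the same level; every barrier below is computed at B3LYP-D3(BJ)/def2-SVP in the gas phase; the zero-point-corrected energy is the electronic energy plus the zero-point energy of the harmonic vibrations.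

In electronic energy, the cyanomethyl member has a barrier of 17.2 kcal/mol and the 3,5-difluorophenyl member one of 14.2 kcal/mol; the 3,5-difluorophenyl member's is the lower by 3.0 kcal/mol.

In the zero-point-corrected energy one finds a barrier of 14.7 kcal/mol for the cyanomethyl member and of 11.7 kcal/mol for the 3,5-difluorophenyl member; the gap is 3.0 kcal/mol, and the lower barrier is the 3,5-difluorophenyl member's.

Going from electronic energy to the zero-point-corrected energy, the barrier of the cyanomethyl member moves by -2.5 kcal/mol, that of the 3,5-difluorophenyl member by -2.5 kcal/mol: taken as the 3,5-difluorophenyl member's barrier less the cyanomethyl member's, the gap is -3.0 kcal/mol before the change and after, the same to the tenth.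

Across 192 counted pairs of 189 reactions in this class, 1.6 kcal/mol is the median size of a barrier's move and 0.2 kcal/mol that of a gap's; eight of ten gaps move by 0.6 kcal/mol or less; of the 103 pairs with a called gap in electronic energy the order is the same in the zero-point-corrected energy for 94, the other way round for none and too close to call for 9; this pair is one of those counted.

If a further pair of this class is in question, the estimate of the gap in the zero-point-corrected energy is the gap in electronic energy, to within 0.6 kcal/mol in eight cases of ten; a single barrier is another matter: its median move, 1.6 kcal/mol, is at least twice the gap's, 0.2 kcal/mol; these numbers are on the change of the kind of energy alone, not on how true the harmonic treatment is.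

Here the gap moves by 0.0 kcal/mol, which is within the allowance of 0.6 kcal/mol; the pair's order holds: the 3,5-difluorophenyl member has the lower barrier in electronic energy and in the zero-point-corrected energy.

How often such an estimate holds was counted on some computed cases of the class; for further cases it may hold less often.

Outside that comparison, on the same geometries, the more reliable ωB97M-V/def2-TZVP gives electronic barriers of 27.6 kcal/mol for the cyanomethyl member and 25.2 kcal/mol for the 3,5-difluorophenyl member.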